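The bonds to be made and broken can be read from the atom labels of `CC(C)(C)[N+:5](=[CH2:6])[O-:9].CO[C:3]#[CH:2]>>CO[C:3]1=[CH:2][O:9][N:5](C(C)(C)C)[CH2:6]1`. The step drawn here, read from left to right, is a 1,3-dipolar cycloaddition of a nitrone to an alkyne. The nitrone, `[CH2:6]=[N+:5]([O-:9])C(C)(C)C`, carries a tert-butyl group on N5. This nitrogen bears a formal positive charge, is double-bonded to the methylene carbon C6, and is single-bonded to O9, the atom with the formal negative charge. The alkyne, `[CH:2]#[C:3]OC`, has a methoxy group on C3, and C3 is triply bonded to C2, the terminal carbon, which bears one hydrogen. Two bonds form. C6-C3 is a new carbon-carbon bond, joining the methylene end of the nitrone to the methoxy-bearing alkyne carbon. O9-C2 is a new carbon-oxygen bond, joining the nitrone oxygen to the terminal alkyne carbon. No bond breaks as drawn. C6-N5 drops to a single bond, and C3-C2 is a double bond on the product side. The product, `CO[C:3]1=[CH:2][O:9][N:5](C(C)(C)C)[CH2:6]1`, is a five-membered ring of C3, C2, O9, N5 and C6, and it carries no formal charges. In this ring O9 stands between N5 and C2, and C6 stands between N5 and C3.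

The energies are electronic, in the gas phase; by reaction energy is meant the difference between the separate, relaxed molecules of the two sides; both levels are run on one set of geometries, from B3LYP-D3(BJ)/def2-SVP. At M06-2X/def2-TZVP this step's reaction energy is -50.9 kcal/mol; at ωB97M-V/def2-TZVP it is -53.5 kcal/mol: a shift of -2.6 kcal/mol. Within the class, over 416 counted steps, shifts run from -3.7 kcal/mol to -1.9 kcal/mol in eight cases of ten, with a median of -2.8 kcal/mol; this step is among those counted and lies inside that span. With a further step of this class in hand, take 2.8 kcal/mol off the value at M06-2X/def2-TZVP, and the result estimates that step's reaction energy at ωB97M-V/def2-TZVP, allowing 0.9 kcal/mol (how far that span reaches from its median); it is the shift's spread that the margin measures: how near either level comes to the true value is another matter. Applied to this step, the rule turns -50.9 kcal/mol into -53.7 kcal/mol (less 2.8 kcal/mol); the value computed at ωB97M-V/def2-TZVP is -53.5 kcal/mol; the difference, 0.2 kcal/mol, is inside the margin.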